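`CCOC(=O)[N-:8]/[N+:4](C)=[N:5]/C.C[C:3]#[CH:9]>>CCOC(=O)[N:8]1[N:4](C)[N:5](C)[C:3](C)=[CH:9]1`

`C/[N:5]=[N+:4](\C)[N-:8]c1ccccc1.C[C:3]#[CH:9]>>C[N:5]1[N:4](C)[N:8](c2ccccc2)[CH:9]=[C:3]1C`

One class holds both reactions shown: taken from left to right as drawn, either one is a 1,3-dipolar cycloaddition of an azimine to an alkyne.

The ethoxycarbonyl member and the phenyl member share one alkyne and one nitrogen frame. On the left-hand side of each stand two separate molecules. One is propyne, with its triple bond C3-C9, a methyl group on C3 and a hydrogen on C9. The other is the azimine, a chain of three nitrogen atoms in which N8 carries a formal negative charge, N4 carries a formal positive charge and a methyl group, and N5 carries a methyl group and a double bond to N4. On the right-hand side of each stands one uncharged molecule with a five-membered ring of N8, N4, N5, C3 and C9. The new bonds are N5-C3 and N8-C9. N5-N4 drops to a single bond, and C3-C9 drops to a double bond. The one changed group sits on N8: an ethoxycarbonyl group, bonded through its carbonyl carbon, in the ethoxycarbonyl member, and a phenyl group, bonded through a ring carbon, in the phenyl member. On the left-hand side N8 is the charged end of the chain; on the right-hand side it is a ring atom bonded to N4 and C9. On both sides the group stands directly on an atom whose bonds change.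

Lower means more negative or less positive, and a lower member is named only where the two differ by more than 1.0 kcal/mol; the four reaction energies are electronic energies, computed at B3LYP-D3(BJ)/def2-SVP; reactants and products keep their gas-phase structures, and the solvent model is applied to these in a single-point calculation; either member's reaction energy is a difference between the separate, relaxed molecules of the two sides: right-hand side less left-hand side. For the reaction energy in the gas phase the calculation returns -64.0 kcal/mol for the ethoxycarbonyl member and -65.6 kcal/mol for the phenyl member; the difference comes to 1.6 kcal/mol, and the lower value belongs to the phenyl member. In a conductor-like polarizable continuum model of acetonitrile, -55.7 kcal/mol is computed as the reaction energy of the ethoxycarbonyl member, -57.0 kcal/mol as that of the phenyl member; the two differ by 1.3 kcal/mol, with the phenyl member the lower. Subtracting the ethoxycarbonyl member's reaction energy from the phenyl member's gives the energy of a formal exchange: the phenyl member's reaction forwards, the ethoxycarbonyl member's backwards. As the medium changes, the ethoxycarbonyl member's reaction energy shifts by +8.3 kcal/mol, the phenyl member's by +8.6 kcal/mol; that takes the difference from -1.6 kcal/mol to -1.3 kcal/mol: a change of 0.3 kcal/mol. In this class, where 570 pairs of 377 reactions are counted, a pair's difference changes by a median of 1.4 kcal/mol, against 6.7 kcal/mol for a reaction energy alone, both as sizes; in eight pairs out of ten the change is 3.1 kcal/mol or less; for the 447 pairs that can be ranked in the gas phase, the ranking in the conductor-like model of acetonitrile is the same in 399, reversed in 4 and too close to call in 44; this pair is part of that count. For a pair of the class that was not counted, take the difference as it stands in the gas phase and use that value in the conductor-like model of acetonitrile: eight pairs out of ten stay within 3.1 kcal/mol; the lower member stays the lower in 399 of 447 pairs that can be ranked; one reaction energy alone shifts by 6.7 kcal/mol in the median, at least double the 1.4 kcal/mol of a difference; what is measured is the change of medium, not the error of the continuum model. For this pair the rule is off by 0.3 kcal/mol, a miss within the 3.1 kcal/mol that covers eight pairs in ten; the ranking is the same both times: the phenyl member lies lower in the gas phase and in the conductor-like model of acetonitrile.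

How often such an estimate holds was counted on some computed cases of the class; for further cases it may hold less often.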